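`C[C@@:1]1(C2OCCO2)[CH2:2][O:5][C:8]1=O>>C[C:1](C1OCCO1)=[CH2:2].O=[C:8]=[O:5]`

`C[C@@:1]1(CC#N)[CH2:2][O:5][C:8]1=O>>C[C:1](CC#N)=[CH2:2].O=[C:8]=[O:5]`

Each of the two reactions drawn here, read from left to right, is a loss of carbon dioxide from a beta-lactone ([2+2] cycloreversion to an alkene).

What stays the same in both reactions is the four-membered ring of the reactant: C1, C2, O5 and C8 in sequence, closed by the bond from C8 to C1. C2 is a methylene carbon, O5 is the ring oxygen, and C8 is the carbonyl carbon, which also carries an oxygen outside the ring. C1 is a quaternary carbon bearing a methyl group. In each reaction two bonds break, C1-C8 and C2-O5. C1-C2 rises to a double bond, and O5-C8 rises to a double bond. The products are carbon dioxide, built from C8, O5 and the carbonyl oxygen, and an alkene whose methylene end is C2. The one group that is changed sits directly on C1, an atom that loses a bond in the reaction. In the 1,3-dioxolan-2-yl member it is a saturated five-membered ring with two oxygen atoms, joined to C1 through the carbon between them. In the cyanomethyl member it is a methylene carbon joined to C1 and bearing the cyano group, which stands one atom away from C1. In each alkene C1 keeps the methyl group and the changed group.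

The geometries come from B3LYP-D3(BJ)/def2-SVP for both kinds of energy, the harmonic frequencies from the same level; the level B3LYP-D3(BJ)/def2-SVP and the gas phase apply to every barrier here; for either member a barrier is the height above the reactant at its lowest located minimum; no lower barrier is named where the two lie within 1.0 kcal/mol; the free energies are for 298.15 K, each molecule taken as an ideal gas at 1 atm.

In electronic energy the calculation gives 41.8 kcal/mol for the 1,3-dioxolan-2-yl member and 40.3 kcal/mol for the cyanomethyl member, a gap of 1.5 kcal/mol with the cyanomethyl member as the lower.

The 1,3-dioxolan-2-yl member comes to a barrier of 37.6 kcal/mol in free energy, the cyanomethyl member to one of 37.0 kcal/mol, a gap of 0.6 kcal/mol: too close to call.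

From electronic energy to free energy the 1,3-dioxolan-2-yl member's barrier moves by -4.2 kcal/mol and the cyanomethyl member's by -3.3 kcal/mol; the cyanomethyl member's barrier less the 1,3-dioxolan-2-yl member's makes a gap of -1.5 kcal/mol before the change and of -0.6 kcal/mol after, a move of 0.9 kcal/mol.

Across 196 counted pairs of 106 reactions in this class, a gap moves by 0.3 kcal/mol in the median where a barrier moves by 3.1 kcal/mol (sizes alone), and by 0.7 kcal/mol or less in eight pairs of ten; where the gap is called in electronic energy, in 151 pairs, the order holds in free energy in 142, turns in none and is too close to call in 9; this pair is one of those counted.

When a further pair of the class is taken up, take the gap in electronic energy as the estimate of the gap in free energy, usually to within 0.7 kcal/mol; a single barrier is another matter: its median move, 3.1 kcal/mol, is at least twice the gap's, 0.3 kcal/mol; none of these numbers says how accurate the harmonic treatment is.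

Worked on this pair: a move of 0.9 kcal/mol, beyond the allowance of 0.7 kcal/mol; the cyanomethyl member has the lower barrier in electronic energy; in free energy the two are too close to call.

How often such an estimate holds was counted on some computed cases of the class; for further cases it may hold less often.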